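`CC[C:7](=[CH2:8])[CH2:3][N+:4](C)(C)[O-:2]`

Two methyl groups and the negatively charged oxygen O2 sit on the positively charged nitrogen N4 in the reaction as drawn, `CC[C:7](=[CH2:8])[CH2:3][N+:4](C)(C)[O-:2]>>CC[C:7]([CH2:8][O:2][N:4](C)C)=[CH2:3]`. As drawn, from left to right, this step is a [2,3]-Meisenheimer rearrangement of an allylic amine oxide. The fourth group on N4 in the reactant `[CH2:8]=[C:7](CC)[CH2:3][N+:4](C)(C)[O-:2]` is the methylene carbon C3, which joins it to C7. C7 carries an ethyl group and is double-bonded to the terminal methylene carbon C8. Across this chain, C3-N4 breaks and C8-O2 forms, C8-C7 drops to a single bond and C7-C3 rises to a double bond. The product `[CH2:3]=[C:7](CC)[CH2:8][O:2][N:4](C)C` is uncharged as drawn: O2 links C8 to N4, which bears its two methyl groups, and C3 is the new methylene end of the double bond on C7. Geometries from B3LYP-D3(BJ)/def2-SVP; on them electronic energies in the gas phase, barriers from the reactant at its lowest located minimum. At B3LYP/def2-SVP this step's barrier is 14.6 kcal/mol, at B3LYP-D3(BJ)/def2-SVP 14.9 kcal/mol: a move by +0.3 kcal/mol. Computed alike, 91 steps of its class show a median move of -0.5 kcal/mol; eight of ten moves range from -1.2 kcal/mol to +0.2 kcal/mol: this step lies over the upper end of that span. In the median the class hardly moves, by -0.5 kcal/mol: what matters is the allowance; the B3LYP-D3(BJ)/def2-SVP barrier of a next step computed alike is estimated from its B3LYP/def2-SVP barrier by adding the class's median, and 0.7 kcal/mol is the allowance: the sum lay that near in eight of ten or more of the steps counted. With nothing added this step's barriers at B3LYP/def2-SVP and at B3LYP-D3(BJ)/def2-SVP lie 0.3 kcal/mol apart; the sum with the median is 14.1 kcal/mol, 0.8 kcal/mol the distance left: outside the allowance; on this step the median added makes the miss larger, not smaller. This step is not among the 91 steps counted. With the geometries unchanged, a better level, ωB97M-V/def2-TZVP, gives this step a barrier of 25.3 kcal/mol.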